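Before anything is claimed about this step, what has to be known? The frontier orbitals of the two molecules come at the head of that list. Partner A is `[CH2:3]=[CH:5][C:7](=[CH2:6])CCC`, which bears C3, C5, C6 and C7, and partner B is `C/[CH:8]=[CH:4]\[N+](=O)[O-]`, which bears C4 and C8. The calculation places the HOMO of partner A at -6.4 eV at B3LYP-D3(BJ)/def2-SVP and the LUMO of partner A at -0.8 eV at B3LYP-D3(BJ)/def2-SVP. Partner B has the HOMO of partner B at -8.0 eV at B3LYP-D3(BJ)/def2-SVP and the LUMO of partner B at -2.5 eV at B3LYP-D3(BJ)/def2-SVP. Two pairings of a filled orbital with an empty one are open here, and the question is how wide each gap is. The gap from the HOMO of partner B to the LUMO of partner A at B3LYP-D3(BJ)/def2-SVP, 7.2 eV, is larger than the gap from the HOMO of partner A to the LUMO of partner B at B3LYP-D3(BJ)/def2-SVP, 3.9 eV.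

Orbital energies alone leave the atoms unnamed, so the drawing comes next: `CCC[C:7]([CH:5]=[CH2:3])=[CH2:6].C/[CH:8]=[CH:4]\[N+](=O)[O-]>>CCC[C:7]1=[CH:5][CH2:3][C@H:8](C)[C@H:4]([N+](=O)[O-])[CH2:6]1`. The step drawn here, read from left to right, is a Diels-Alder reaction.

What does the drawing demand? Two bonds have to form, C3-C8 and C6-C4, and they close a six-membered ring. C3-C5, C7-C6 and C8-C4 each drop to a single bond, and C5-C7 rises to a double bond. The propyl chain sits on C7, the methyl group on C8 and the nitro group on C4. Do the two new bonds advance alike? Does any stage lie between the two ends of the path? And where between reactant and product does the transition state lie?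

Lengths are the plainest evidence. The optimised structure has C3-C8 at 2.16 Å and C6-C4 at 2.36 Å at the transition state. For comparison, the path ends with C3-C8 measuring 1.55 Å at the product end of the path and C6-C4 measuring 1.54 Å.

Lengths of different bonds still need a common scale, and bond orders supply one. The charges are IAO charges and the bond orders are of Wiberg's kind, in the IAO basis, at B3LYP-D3(BJ)/def2-SVP. The calculation finds a bond order of 0.40 for C3-C8 at the transition state and a bond order of 0.28 for C6-C4. C3-C8 stands at 40% of its change in bond order, and C6-C4 stands at 28% of its change in bond order. What of the bonds of the old skeleton? Here the structure has a bond order of 1.50 for C3-C5, a bond order of 1.53 for C7-C6 and a bond order of 1.44 for C8-C4, and beside them stands a bond order of 1.32 for C5-C7. Along the path the bonds change in one stage, and the transition state is early.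

Which partner gives up electrons on the way? That needs each atom compared with itself. Partner A has a charge of -0.29 e on C3 at the reactant end of the path and a charge of -0.25 e on C3 at the transition state. Its other end has a charge of -0.30 e on C6 at the reactant end of the path and a charge of -0.25 e on C6 at the transition state. On partner B there is a charge of -0.06 e on C8 at the reactant end of the path and a charge of -0.10 e on C8 at the transition state. The neighbouring atom has a charge of -0.11 e on C4 at the reactant end of the path and a charge of -0.12 e on C4 at the transition state.

What remains is the price of all this, and energies need a stated convention. Unless something else is named, an energy here is an electronic energy at ωB97M-V/def2-TZVP on geometries from B3LYP-D3(BJ)/def2-SVP in the gas phase and a barrier is counted from the separated molecules. What does it cost to bend each partner into shape? The electronic distortion energy of partner B at B3LYP-D3(BJ)/def2-SVP in the gas phase, 11.7 kcal/mol, is smaller than that of partner A, 18.6 kcal/mol. Set against that bill is an electronic interaction energy of -19.3 kcal/mol between the two distorted partners at the transition state at B3LYP-D3(BJ)/def2-SVP in the gas phase.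

How high, then, is the pass? The calculation gives a barrier of 17.9 kcal/mol above the separated molecules, in electronic energy at ωB97M-V/def2-TZVP//B3LYP-D3(BJ)/def2-SVP in the gas phase. And where does the step end? On the far side lies a reaction energy that comes to -52.2 kcal/mol between the separate, relaxed molecules of the two sides, in electronic energy at ωB97M-V/def2-TZVP//B3LYP-D3(BJ)/def2-SVP in the gas phase.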